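`CC[C:6]#[N+:1][CH2-:3].C1CC1[CH:8]=[CH2:5]>>CC[C:6]1=[N:1][CH2:3][CH2:5][C@H:8]1C1CC1`

`CC[C:6]#[N+:1][CH2-:3].C[Se][CH:8]=[CH2:5]>>CC[C:6]1=[N:1][CH2:3][CH2:5][C@@H:8]1[Se]C`

Taken from left to right as drawn, each of the two reactions is a 1,3-dipolar cycloaddition of a nitrile ylide to an alkene.

Both members start from the same nitrile ylide, `CC[C:6]#[N+:1][CH2-:3]`, with a positive formal charge on N1 and a negative formal charge on C3. Its partner on the left-hand side is in each case an alkene whose double bond joins C8 to the terminal methylene carbon C5: `C1CC1[CH:8]=[CH2:5]` in the cyclopropyl member, `C[Se][CH:8]=[CH2:5]` in the methylseleno member. The right-hand side of each member is one neutral molecule with a five-membered ring of four carbon atoms and one nitrogen atom. In both members the right-hand side has two bonds that the left-hand side lacks: C6-C8 forms, and C3-C5 forms. C8-C5 drops to a single bond, and the carbon-nitrogen triple bond of the ylide is a double bond in the ring. No pair of atoms bonded on the left-hand side is apart on the right-hand side. The one group that is changed stands on C8: a cyclopropyl group, attached through a ring carbon, in the cyclopropyl member, and a methylseleno group, attached through selenium, in the methylseleno member. On the left-hand side that group sits directly on the alkene carbon C8, an atom whose bonds change. On the right-hand side it sits on the same atom, now the ring carbon bonded to C6 and C5.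

The structures of reactants and products were optimised once, at B3LYP-D3(BJ)/def2-SVP, and their harmonic frequencies come from that level too; reaction energies are ranked with their signs, the more negative being the lower, and not ranked at 1.0 kcal/mol or less apart; right-hand side less left-hand side, taken between the separate, relaxed molecules of the two sides: that is either member's reaction energy; the reaction energies compared come from the single level B3LYP-D3(BJ)/def2-SVP, for the gas phase; free energy is meant at 298.15 K, with each molecule as an ideal gas at 1 atm; both reactions join two molecules into one; the entropy lost with the free motion of two molecules enters only the free energy, with a plus sign.

In electronic energy the reaction energy of the cyclopropyl member is -71.2 kcal/mol and that of the methylseleno member -74.0 kcal/mol; the difference comes to 2.8 kcal/mol, and the lower value belongs to the methylseleno member.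

In free energy the cyclopropyl member shows a reaction energy of -51.6 kcal/mol, the methylseleno member one of -54.4 kcal/mol; the methylseleno member's reaction energy is the lower of the two, by 2.8 kcal/mol.

On paper, the methylseleno member's reaction forwards and the cyclopropyl member's backwards add up to an exchange, whose energy is the methylseleno member's reaction energy less the cyclopropyl member's.

Between electronic energy and free energy the shifts in reaction energy are +19.6 kcal/mol for the cyclopropyl member, +19.6 kcal/mol for the methylseleno member; the difference is -2.8 kcal/mol both times: unchanged to the tenth.

From 315 reactions of this class 328 pairs were formed and counted: a reaction energy shifts by 19.5 kcal/mol in the median, a difference by 0.5 kcal/mol (sizes only); eight in ten differences change by 0.9 kcal/mol at most; a lower member is named in electronic energy in 225 pairs; in free energy that member stays lower in 198, gives way in none, and the call is too close in 27; the pairs counted for the class include this pair.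

In the case of one more pair from this class, take the difference as it stands in electronic energy and use that value in free energy: eight pairs out of ten stay within 0.9 kcal/mol; of the 225 ranked pairs the ranking survives in 198; a difference changes by 0.5 kcal/mol in the median, a reaction energy on its own shifts by 19.5 kcal/mol: at least twice as much; agreement between the two settings is counted; the accuracy of the harmonic treatment is a separate matter.

The rule holds exactly here: the difference is the same to the tenth at both settings; in electronic energy as in free energy, the lower reaction energy belongs to the methylseleno member.

How often such an estimate holds was counted on some computed cases of the class; for further cases it may hold less often.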